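In the reaction `c1ccc([C:9]2=[N:8][C@H:4](c3ccncc3)[CH2:6]2)cc1>>c1ccc([C:9](/[N:8]=[CH:4]\c2ccncc2)=[CH2:6])cc1`, a phenyl group sits on C9 and a pyridyl group sits on C4, the pyridyl group being joined through the ring carbon opposite its nitrogen. C4 carries a single hydrogen as well and is the one stereocentre of the reactant, whereas C6 carries two hydrogens and no other group, and N8 carries no group at all. The reactant is a four-membered ring of one nitrogen and three carbons, in which C9 and C4 stand across the ring from each other, both joined to N8 and to C6, and the ring's one double bond lies between C9 and N8. The reaction is a ring opening: C6-C4 breaks, and the four-membered ring gives way to an open chain. In the same step C6-C9 rises to a double bond, and C6 becomes a terminal methylene carbon. N8-C4 rises to a double bond as well; C4 now bears that double bond, its hydrogen and the pyridyl group, is no stereocentre, and has the pyridyl group on the same side of the double bond as C9 in the drawn product. C9-N8 drops to a single bond, and N8 now links the two new double bonds.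

The numbers of 46 reactions of our own computing, each, as drawn, a four-electron ring opening of a 1-azetine, stand together on a card (a summary in numbers, counted over reactions of one class) of this reaction's class; all of them start from a 1-azetine with a methoxy or phenyl group at position 2 and a group at position 4, or a 4-methyl-1-azetine with a second group at position 4; for each the path counted is the one that forms the new carbon-nitrogen double bond in the (Z) form. Electronic energies throughout, at ωB97M-V/def2-TZVP//B3LYP-D3(BJ)/def2-SVP in the gas phase; barriers are measured from the minimum at the reactant end of the path. Half of the card's barriers lie under 37.6 kcal/mol, half over it; the middle eight tenths reach from 35.7 kcal/mol to 41.6 kcal/mol. The card checks itself: one member is left out and estimated by the median of the rest, and so each in turn; the mean miss is 1.8 kcal/mol, and for 65% of the members the estimate comes within two kcal/mol. Made without this reaction, the estimate is 37.6 kcal/mol. Computed, this reaction's barrier comes to 39.4 kcal/mol. Among the card's barriers this one lies inside the span that holds eight of ten. Estimate and calculation lie 1.8 kcal/mol apart, the estimate too low; on the mean the card errs by 1.8 kcal/mol, so this miss is about as large. At the saddle point, C6-C4: between 2.15 Å and 2.19 Å in eight of ten of the card's reactions, 2.17 Å by the card's estimate, 2.16 Å in the calculation.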